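I start with the drawing. One partner is `CC/[CH:9]=[N+:8](/C)[O-:2]`. C9 carries an ethyl group and one hydrogen, and it is double-bonded to N8. N8 carries a methyl group and O2. N8 has the formal positive charge and O2 has the formal negative charge. The other partner is `c1coc([C:5]#[CH:6])n1`. C5 carries the oxazole ring, C6 carries one hydrogen, and a triple bond joins the two. The right side of the arrow is `CC[C@H:9]1[N:8](C)[O:2][C:5](c2ncco2)=[CH:6]1`.

The step drawn here, read from left to right, is a 1,3-dipolar cycloaddition of a nitrone to an alkyne.

Now I take the bonds one at a time. Two bonds form. C9-C6 forms. O2-C5 forms. The right side holds a five-membered ring. I walk round it: C9, N8, O2, C5, C6. C9-N8 drops to a single bond. C6-C5 drops to a double bond. The ethyl group stays on C9. The oxazole ring stays on C5. N8 keeps its methyl group. The formal charges are gone on the right.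

That settles the drawing. I fix my terms next. The level is B3LYP-D3(BJ)/def2-SVP in the gas phase, the energies are given in electronic energy and a barrier is counted from the complex of the two partners, unless something else is named. The bond orders are of Wiberg's kind, in the IAO basis and the charges are IAO charges.

Do C9-C6 and O2-C5 change together, or one after the other? Along the path C9-C6 changes before O2-C5. I note one plain statement on the profile. The path runs in one stage.

Now I walk the path. I look at C9 and C6, and at O2 and C5. 24% of the way along the stretch of the path in which the bonds change, the electronic energy at B3LYP-D3(BJ)/def2-SVP in the gas phase lies 14.5 kcal/mol above the complex of the two partners; C9-C6 measures 2.28 Å (bond order 0.21), O2-C5 measures 2.44 Å (0.13).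

Where does the transition state lie? The transition state is reached at 36% of the stretch of the path in which the bonds change.

How high is that point? The climb comes out as a barrier of 16.2 kcal/mol above the complex of the two partners, in electronic energy at B3LYP-D3(BJ)/def2-SVP in the gas phase. Beside it stands a barrier of 19.0 kcal/mol above the complex of the two partners, in electronic energy at ωB97M-V/def2-TZVP//B3LYP-D3(BJ)/def2-SVP in the gas phase.

Which of the two new bonds has come further at that point? C9-C6 is further along than O2-C5 at the transition state.

Is this transition state early or late? Early or late is judged here by the bond orders: on average the two forming bonds have come 30% of their way at the transition state (early under 40%, late over 60%), which makes it early; the place on the way, in per cent of the stretch, is a second measure.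

Where does each new bond reach the midpoint of its change? C9-C6 reaches half of its change at 42% of the stretch of the path in which the bonds change, and O2-C5 reaches half of its change at 66% of that stretch.

I go on past the saddle and keep my eyes on the same two pairs of atoms, C9 with C6 and O2 with C5. 99% of the way along the stretch of the path in which the bonds change, the electronic energy at B3LYP-D3(BJ)/def2-SVP in the gas phase lies 27.4 kcal/mol below the complex of the two partners; C9-C6 measures 1.54 Å (bond order 0.97), O2-C5 measures 1.44 Å (0.97).

From the point at 99% of that stretch the energy has 14.3 kcal/mol yet to fall to the minimum at the product end of the path. The calculation gives a reaction energy that comes to -41.7 kcal/mol between the minima at the two ends of the path, in electronic energy at B3LYP-D3(BJ)/def2-SVP in the gas phase.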